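`CS[C:3](=[S:1])[O:7][c:4]1ccccc1-c1ccco1>>CS[C:3]([S:1][c:4]1ccccc1-c1ccco1)=[O:7]`

`CS[C:3](=[S:1])[O:7][c:4]1ccccc1-c1ccc(Br)cc1>>CS[C:3]([S:1][c:4]1ccccc1-c1ccc(Br)cc1)=[O:7]`

Each of the two reactions drawn here, read from left to right, is a 1,3 shift of an aryl group from oxygen to sulfur in O-aryl thiono compounds.

One swap separates the two: the 2-furyl member has a furan ring where the 4-bromophenyl member has a bromine-bearing benzene ring. Everything else is identical, labels included. Skeleton, for my own later reference: a central benzene ring, with C4 as the ring carbon bound to O7. O7 links to C3, and C3 carries S1 through a double bond and a methylthio group as its third substituent.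

The changed group hangs on the ring carbon right next to C4. That places it next to an atom that gains one bond and loses another, and it has no direct bond to O7, C3 or S1. In the 2-furyl member this group is a five-membered ring with one oxygen, attached through the carbon beside that oxygen. In the 4-bromophenyl member it is a six-membered carbon ring, with the bromine opposite the point of attachment and so further off from the reacting atoms.

Bond changes, the same for both: C4-S1 forms and C4-O7 breaks. C3-S1 drops to a single bond and O7-C3 rises to a double bond. The products are carbonyl isomers of the reactants: O7 is the carbonyl oxygen on C3, S1 links C3 to C4, and the methylthio group stays on C3.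

Both levels use one set of geometries, optimised at B3LYP-D3(BJ)/def2-SVP; a gap is called only where it is larger than 1.0 kcal/mol; all barriers here are electronic energies in the gas phase; both members' barriers are counted from the reactant at its lowest located minimum.

At B3LYP-D3(BJ)/def2-SVP, the 2-furyl member has a barrier of 42.0 kcal/mol and the 4-bromophenyl member one of 40.8 kcal/mol, a gap of 1.2 kcal/mol with the 4-bromophenyl member as the lower.

At ωB97M-V/def2-TZVP the calculation gives 42.6 kcal/mol for the 2-furyl member and 42.5 kcal/mol for the 4-bromophenyl member; with 0.1 kcal/mol between the two, the barriers are too close to call.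

Going from B3LYP-D3(BJ)/def2-SVP to ωB97M-V/def2-TZVP, the barrier of the 2-furyl member moves by +0.6 kcal/mol, that of the 4-bromophenyl member by +1.7 kcal/mol: the gap (the 4-bromophenyl member's barrier less the 2-furyl member's) goes from -1.2 kcal/mol to -0.1 kcal/mol and so moves by 1.1 kcal/mol.

Over 160 counted pairs, made of 145 reactions of this class, 1.7 kcal/mol is the median size of a barrier's move and 0.2 kcal/mol that of a gap's; eight of ten gaps move by 0.4 kcal/mol or less; where the gap is called at B3LYP-D3(BJ)/def2-SVP, in 41 pairs, the order holds at ωB97M-V/def2-TZVP in 33, turns in none and is too close to call in 8; this pair is one of those counted.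

For a further pair of this class, the gap at B3LYP-D3(BJ)/def2-SVP carries over to ωB97M-V/def2-TZVP as it is, within 0.4 kcal/mol in eight cases of ten; a single barrier is another matter: its median move, 1.7 kcal/mol, is at least twice the gap's, 0.2 kcal/mol; these numbers leave aside how near either level comes to the truth.

For this pair the gap's move is 1.1 kcal/mol: beyond the 0.4 kcal/mol that covers eight cases of ten; and the order that is called at B3LYP-D3(BJ)/def2-SVP cannot be called at ωB97M-V/def2-TZVP.

How often such an estimate holds was counted on some computed cases of the class; for further cases it may hold less often.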